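In `F/[CH:1]=[CH:2]/[CH:6]=[CH2:5].c1coc(C[CH:7]=[O:4])c1>>F[C@@H:1]1[CH:2]=[CH:6][CH2:5][O:4][C@@H:7]1Cc1ccco1` the bonds to be made are C1-C7 and C5-O4. No drawn pair of atoms comes apart. C1-C2 drops to a single bond, C6-C5 drops to a single bond, C7-O4 drops to a single bond, and C2-C6 rises to a double bond. C7 is joined to C1 and O4 to C5, so a ring closes through C1, C2, C6, C5, O4 and C7, six atoms as drawn in the product, with the fluorine on C1 and the methylene group that carries the furan ring on C7. As drawn, from left to right, this step is a hetero-Diels-Alder reaction of a diene with a heterodienophile.

At which level were the structures of this step found? The saddle point and the minima on both sides were optimised at B3LYP-D3(BJ)/def2-SVP in gas phase, and each other level named below is a single point on those geometries. At the saddle point the reacting atoms form a ring of six atoms, and the shape is endo.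

How high is the climb at the geometry's own level? Here the level is B3LYP-D3(BJ)/def2-SVP in the gas phase, energies are told in electronic energy and a barrier is measured from the separated molecules, save where something else is named. The climb to this saddle point comes out as a barrier of 19.4 kcal/mol at B3LYP-D3(BJ)/def2-SVP in the gas phase, in electronic energy, above the separated molecules.

What do the single points give for this one saddle point, taken one at a time? The first keeps the basis set of the geometry's level and gives a barrier of 28.1 kcal/mol at B3LYP/def2-SVP//B3LYP-D3(BJ)/def2-SVP in the gas phase, in electronic energy, above the separated molecules. The second changes that basis set and yields a barrier of 27.1 kcal/mol at B3LYP/6-31G(d)//B3LYP-D3(BJ)/def2-SVP in the gas phase, in electronic energy, above the separated molecules. The third stands on the basis set of the second, and the calculation has a barrier of 18.3 kcal/mol at B3LYP-D3(BJ)/6-31G(d)//B3LYP-D3(BJ)/def2-SVP in the gas phase, in electronic energy, above the separated molecules. The last single point in the series comes to a barrier of 25.1 kcal/mol at ωB97X-D/6-311+G(d,p)//B3LYP-D3(BJ)/def2-SVP in the gas phase, in electronic energy, above the separated molecules.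

What reaction energy belongs to each level, taken in that order? The geometry's own level gives a reaction energy of -26.9 kcal/mol at B3LYP-D3(BJ)/def2-SVP in the gas phase, in electronic energy, between the separate, relaxed molecules of the two sides. The first single point yields a reaction energy of -19.7 kcal/mol at B3LYP/def2-SVP//B3LYP-D3(BJ)/def2-SVP in the gas phase, in electronic energy, between the separate, relaxed molecules of the two sides. For the second, the calculation has a reaction energy of -20.3 kcal/mol at B3LYP/6-31G(d)//B3LYP-D3(BJ)/def2-SVP in the gas phase, in electronic energy, between the separate, relaxed molecules of the two sides. The third comes to a reaction energy of -27.5 kcal/mol at B3LYP-D3(BJ)/6-31G(d)//B3LYP-D3(BJ)/def2-SVP in the gas phase, in electronic energy, between the separate, relaxed molecules of the two sides. The last stands at a reaction energy of -27.5 kcal/mol at ωB97X-D/6-311+G(d,p)//B3LYP-D3(BJ)/def2-SVP in the gas phase, in electronic energy, between the separate, relaxed molecules of the two sides.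

How large is the shift of each barrier against the geometry's own level, in the same order of levels? From B3LYP-D3(BJ)/def2-SVP to B3LYP/def2-SVP//B3LYP-D3(BJ)/def2-SVP the barrier, counted from the separated molecules, rises by 8.7 kcal/mol; both barriers are in electronic energy in the gas phase. Next, from B3LYP-D3(BJ)/def2-SVP to B3LYP/6-31G(d)//B3LYP-D3(BJ)/def2-SVP the barrier, counted from the separated molecules, rises by 7.7 kcal/mol; both barriers are in electronic energy in the gas phase. For the third single point, from B3LYP-D3(BJ)/def2-SVP to B3LYP-D3(BJ)/6-31G(d)//B3LYP-D3(BJ)/def2-SVP the barrier, counted from the separated molecules, falls by 1.1 kcal/mol; both barriers are in electronic energy in the gas phase. And for the last of the series, from B3LYP-D3(BJ)/def2-SVP to ωB97X-D/6-311+G(d,p)//B3LYP-D3(BJ)/def2-SVP the barrier, counted from the separated molecules, rises by 5.7 kcal/mol; both barriers are in electronic energy in the gas phase.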